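`COC(=O)OC[C:1]#[CH:5].C1CO[BH:4]O1`

Two bonds have to be made and one has to be broken: C5-B4 and C1-H4 form, and B4-H4 breaks. The step as drawn is `COC(=O)OC[C:1]#[CH:5].C1CO[BH:4]O1>>COC(=O)OC/[CH:1]=[CH:5]/[B:4]1OCCO1`. The alkyne `[CH:5]#[C:1]COC(=O)OC` holds C1 and C5 in its triple bond. C5 is the terminal carbon and bears a hydrogen of its own, and C1 bears the methylene group that links the alkyne to the carbonate group. The other partner, `[BH:4]1OCCO1`, is a five-membered ring of one boron, two oxygens and two carbons, with one hydrogen on the boron. That boron is B4 and that hydrogen is H4. H4 starts on B4 and ends on C1, and B4 ends on C5 with both ring oxygens still in place. The triple bond C5-C1 is drawn as a double bond in `COC(=O)OC/C=C/B1OCCO1`. The carbonate group stands alike on both sides of the arrow.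

As drawn, from left to right, this step is a hydroboration of an alkyne by a free monomeric borane, boron and hydrogen adding to one side over four centres.

What stays open is the height of the barrier, the place of the transition state on the path, and what the bonds look like at that place. The energies come in one convention: unless something else is named, an energy here is an electronic energy at B3LYP-D3(BJ)/def2-SVP in the gas phase and a barrier is counted from the complex of the two partners. Bond orders have one too: charges are IAO charges and bond orders are Wiberg bond orders in the IAO basis. The path runs in one stage. Look to B4, C5 and H4: at 26% of the stretch of the path in which the bonds change, the electronic energy at B3LYP-D3(BJ)/def2-SVP in the gas phase is 35.8 kcal/mol above the complex of the two partners, with C5-B4 at 1.96 Å (bond order 0.33), C1-H4 at 2.02 Å (0.02), B4-H4 at 1.22 Å (0.85).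

Where does the transition state lie? 40% of the stretch of the path in which the bonds change lies before the transition state.

How high does it stand? The calculation gives a 41.8 kcal/mol barrier in electronic energy above the complex of the two partners at B3LYP-D3(BJ)/def2-SVP in the gas phase. Beside it stands a 40.7 kcal/mol barrier in electronic energy above the complex of the two partners at ωB97M-V/def2-TZVP//B3LYP-D3(BJ)/def2-SVP in the gas phase.

How far have the three bonds changed at that point? At the transition state the three forming and breaking bonds stand, on average, at 33% of their change in bond order; under 40% counts as early and over 60% as late, so it is early; the per cent of the stretch measures something else, the place on the way.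

What stands at C5, C1 and H4 on the other side of the transition state? At 76% of the stretch of the path in which the bonds change, the electronic energy at B3LYP-D3(BJ)/def2-SVP in the gas phase is 6.5 kcal/mol above the complex of the two partners, with C5-B4 at 1.53 Å (bond order 0.91), C1-H4 at 1.12 Å (0.80), B4-H4 at 1.73 Å (0.10). The path goes on beyond the point at 76% of that stretch: the energy there is still 51.1 kcal/mol above the minimum at the product end of the path. The path as a whole has a reaction energy of -44.6 kcal/mol in electronic energy between the minima at the two ends of the path at B3LYP-D3(BJ)/def2-SVP in the gas phase.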